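`CCOC(=O)[C:6](/[CH:7]=[CH:1]\[CH:8]=[CH:4]\C)=[C:3]=O`

Two carbons at opposite ends of one chain are the reacting atoms here, and the drawing says what sits on each. C3 is the central carbon of a ketene, with oxygen on one side and C6 on the other. C6 carries the ethyl ester group as well as the chain, so the ester stands next to a reacting atom and not on one. C4 is the other end of that chain: it bears a methyl group and one hydrogen, and it is doubly bonded to C8. Between C6 and C8 lie C7 and C1, each with one hydrogen, doubly bonded to each other. The reaction as drawn is `CCOC(=O)[C:6](/[CH:7]=[CH:1]\[CH:8]=[CH:4]\C)=[C:3]=O>>CCOC(=O)[C:6]1=[CH:7][CH:1]=[CH:8][C@@H:4](C)[C:3]1=O`.

One bond in that drawing is new: C3-C4 forms. The product holds a six-membered ring. C6-C7 and C1-C8 rise to double bonds, and C3-C6, C7-C1 and C8-C4 drop to single bonds. The oxygen stays on C3, now as a ring ketone, the ester group stays on C6, and the methyl group stays on C4. The step drawn here, read from left to right, is a six-electron ring closure of a dienylketene to a cyclohexa-2,4-dienone.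

What follows is electronic energy at B3LYP-D3(BJ)/def2-SVP in the gas phase wherever nothing else is named, with each barrier counted from the minimum at the reactant end of the path. By bond order is meant the Wiberg bond order in the IAO basis. The path has a single stage. Three matters stay open from the drawing: where the saddle point lies, how far the bonds have changed there, and how high it stands.

Where does the transition state lie? The transition state comes at 47% of the stretch of the path in which the bonds change. How far has the bond change come at that saddle point? Judged by how far the bond change has come at the transition state, 32% (under 40% early, over 60% late), the transition state is early; the per cent of the stretch says where it lies on the way, which is another measure. How high is the barrier? The calculation finds a 7.2 kcal/mol barrier in electronic energy above the minimum at the reactant end of the path at B3LYP-D3(BJ)/def2-SVP in the gas phase, and beside it stands an 11.2 kcal/mol barrier in electronic energy above the minimum at the reactant end of the path at ωB97M-V/def2-TZVP//B3LYP-D3(BJ)/def2-SVP in the gas phase.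

The bond to look at along the path is C3-C4, which joins the ketene carbon to the methyl-bearing end of the chain. Turning to C3 and C4, 49% into the stretch of the path in which the bonds change, the electronic energy at B3LYP-D3(BJ)/def2-SVP in the gas phase stands at 7.1 kcal/mol above the minimum at the reactant end of the path; C3-C4 is 2.14 Å long (bond order 0.34). At what point of the path does C3-C4 pass the middle of its change? C3-C4 reaches half of its change at 59% of the stretch of the path in which the bonds change. Again at the atoms C3 and C4, 98% into the stretch of the path in which the bonds change, the electronic energy at B3LYP-D3(BJ)/def2-SVP in the gas phase stands at 12.3 kcal/mol below the minimum at the reactant end of the path; C3-C4 is 1.62 Å long (bond order 0.90). The point at 98% of that stretch is not the path's end: its energy stands 8.1 kcal/mol above the minimum at the product end of the path. The step has a reaction energy in electronic energy between the minima at the two ends of the path at B3LYP-D3(BJ)/def2-SVP in the gas phase that comes to -20.4 kcal/mol.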